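`C[C@H:8]1[C:4](F)=[CH:6][CH2:1][S:2]1(=O)=O>>C/[CH:8]=[C:4](/F)[CH:6]=[CH2:1].O=[S:2]=O`

`C[C@@H:8]1[C:4](Cl)=[CH:6][CH2:1][S:2]1(=O)=O>>C/[CH:8]=[C:4](/Cl)[CH:6]=[CH2:1].O=[S:2]=O`

Taken from left to right as drawn, the one reaction is a cheletropic loss of sulfur dioxide from a 3-sulfolene to a diene and so is the other.

The group on C4 is what is changed from one reaction to the other: fluorine in the fluoro member, chlorine in the chloro member. The left-hand side of each member is one molecule, a five-membered ring of S2, C8, C4, C6 and C1, with a methyl group on C8 and two oxygen atoms on S2. The right-hand side is two molecules: an open-chain diene holding C8, C4, C6 and C1, and sulfur dioxide holding S2. In both members C8-S2 and C1-S2 break, and the ring is gone. C8-C4 rises to a double bond, C6-C1 rises to a double bond, and C4-C6 drops to a single bond. The halogen is bonded to C4 on both sides: on an atom of C8-C4 and C4-C6, and next to C8, which is bonded to S2 on the left-hand side alone.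

Neither kind of energy has structures of its own: structures and harmonic frequencies are those of B3LYP-D3(BJ)/def2-SVP; either member's reaction energy is a difference between the separate, relaxed molecules of the two sides: right-hand side less left-hand side; the level B3LYP-D3(BJ)/def2-SVP and the gas phase are common to the four reaction energies; a difference of 1.0 kcal/mol or less is too close to call; above that, the lower reaction energy is the more negative or less positive one; the conditions behind a free energy are an ideal gas at 1 atm for each molecule, and 298.15 K; both reactions split one molecule into two; the entropy gained with the new free motion enters only the free energy, with a minus sign. The reaction energies in electronic energy are 6.2 kcal/mol (the fluoro member) and 8.1 kcal/mol (the chloro member): a difference of 1.9 kcal/mol, and the fluoro member lies lower. In free energy the reaction energy of the fluoro member is -10.6 kcal/mol and that of the chloro member -8.7 kcal/mol: a difference of 1.9 kcal/mol, and the fluoro member lies lower. The chloro member's reaction energy less the fluoro member's equals the energy of an exchange on paper, in which the chloro member's reaction runs forwards and the fluoro member's backwards. Between electronic energy and free energy the shifts in reaction energy are -16.8 kcal/mol for the fluoro member, -16.8 kcal/mol for the chloro member; the difference is +1.9 kcal/mol both times: unchanged to the tenth. For this class the count runs over 365 pairs, which draw on 285 reactions: by size, reaction energies shift by 16.4 kcal/mol in the median and differences change by 0.4 kcal/mol; eight in ten differences change by no more than 0.8 kcal/mol; a lower member can be named in electronic energy in 269 pairs: in free energy the same member is lower in 248, the other in none, and the call is too close in 21; this pair was itself counted. For a pair of the class that was not counted, no correction is applied: the difference in electronic energy is taken over in free energy, and eight times out of ten that misses by 0.8 kcal/mol or less; the ranking is kept in 248 of 269 ranked pairs; the 0.4 kcal/mol of a difference compares with 16.4 kcal/mol for a reaction energy on its own: at least double; the counts compare one setting with the other and give no verdict on the harmonic treatment. In this pair the difference is the same to the tenth at both settings, within the rule's 0.8 kcal/mol; and the fluoro member keeps the lower reaction energy from electronic energy to free energy.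

How often such an estimate holds was counted on some computed cases of the class; for further cases it may hold less often.

B3LYP-D3(BJ)/def2-SVP puts the electronic reaction energies too low: on the same geometries ωB97M-V/def2-TZVP gives +15.6 kcal/mol for the fluoro member and +17.2 kcal/mol for the chloro member.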